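`CS[CH:2]=[C:5]=O.C1CO[CH:7]=[CH:3]C1`

The bonds to make are C2-C7 and C5-C3, in `CS[CH:2]=[C:5]=O.C1CO[CH:7]=[CH:3]C1>>CS[C@@H:2]1[C:5](=O)[C@H:3]2CCCO[C@@H:7]12`. As drawn, from left to right, this step is a [2+2] cycloaddition of a ketene with an alkene to a cyclobutanone. The left-hand molecule is the ketene: C2 carries a methylthio group and one hydrogen and is double-bonded to C5, which is double-bonded in turn to oxygen. The right-hand molecule is a six-membered ring holding one oxygen and one carbon-carbon double bond, C3-C7. C7 carries one hydrogen and is bonded to the ring oxygen; C3 carries one hydrogen and is bonded to a methylene of the ring. C2-C5 drops to a single bond, and C3-C7 drops to a single bond as well. The new bond C2-C7 ties the sulfur-bearing carbon to the carbon beside the ring oxygen, and the new bond C5-C3 ties the central ketene carbon to the other alkene carbon. C2, C5, C3 and C7 make up the four-membered ring, fused to the six-membered ring along C3-C7. C5 is now a ketone carbon. C2, C3 and C7 are stereocentres in the product, each with one hydrogen. Each barrier stands above the separated molecules; one level serves throughout, B3LYP-D3(BJ)/def2-SVP, and the energies are electronic; nothing was optimised in a solvent model: the gas-phase geometries are kept, and the energy in such a model is computed on them as they are. This step has a barrier of 11.6 kcal/mol in the gas phase and one of 6.2 kcal/mol in a conductor-like polarizable continuum model of acetonitrile: the change of medium shifts the barrier by -5.4 kcal/mol. In the class as counted, 72 steps, the same change of medium shifts the barrier by -3.5 kcal/mol in the median, and by -5.8 kcal/mol to -1.8 kcal/mol in eight of ten; this step is one of the counted; it lies within that span. As for a further step of this class, to get the barrier in the conductor-like model of acetonitrile, take 3.5 kcal/mol off the one in the gas phase, the margin being 2.3 kcal/mol, the span's greatest distance from the median; such a margin leaves the continuum model's own error aside; at 2.3 kcal/mol the margin is over half of the median's 3.5 kcal/mol: the rule says which way the barrier shifts rather than how far. Worked through for this step, 11.6 kcal/mol less 3.5 kcal/mol equals 8.1 kcal/mol, beside 6.2 kcal/mol computed in the conductor-like model of acetonitrile, so that 1.9 kcal/mol lies between the two, inside the margin; had nothing been taken off, 5.4 kcal/mol would lie between the two.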